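Start at the reactant end of the path and take nothing on trust: the reaction as drawn is `CS[C:2](=[S:7])[O:5][CH2:9]/[CH:6]=[CH:1]/c1cccc(Cl)c1>>CS[C:2]([S:7][C@H:1](c1cccc(Cl)c1)[CH:6]=[CH2:9])=[O:5]`. As drawn, from left to right, this step is a [3,3] rearrangement of an O-allylic thiono compound to the S-allylic thiolo compound, drawn as one step.

Read the left side atom by atom. C2 carries a sulfur-bound methyl group, a double bond to S7 and a single bond to O5. O5 is joined to the methylene carbon C9, C9 to C6, and C6 by a double bond to C1, which bears the chlorine-substituted benzene ring. Now the right side. S7 is bonded to C1, which also holds the ring, a hydrogen and C6, and O5 is bonded to C2 alone. The chain of reacting atoms runs S7, C2, O5, C9, C6, C1. One bond forms, S7-C1, joining the two ends of that chain, and one breaks, O5-C9. On the way, C2-O5 rises to a double bond, S7-C2 drops to a single bond, C9-C6 rises to a double bond, and C6-C1 drops to a single bond.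

A sceptic asks for distances and energies, and the drawing has none. For those we turn to the calculation: the level is B3LYP-D3(BJ)/def2-SVP in the gas phase, the energies are given in electronic energy and a barrier is counted from the minimum at the reactant end of the path, unless something else is named. The bond orders are of Wiberg's kind, in the IAO basis.

Take the pair S7 and C1 and the pair O5 and C9: how far apart are they at a point near the start of the stretch in which the bonds change? Once 3% of the stretch of the path in which the bonds change lies behind, the electronic energy at B3LYP-D3(BJ)/def2-SVP in the gas phase has come to 13.6 kcal/mol above the minimum at the reactant end of the path; S7-C1 measures 2.88 Å (bond order 0.04), O5-C9 measures 1.55 Å (0.80).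

And the top of the climb, how high does it stand? The calculation gives a 23.4 kcal/mol barrier in electronic energy above the minimum at the reactant end of the path at B3LYP-D3(BJ)/def2-SVP in the gas phase, and beside it stands a 29.9 kcal/mol barrier in electronic energy above the minimum at the reactant end of the path at ωB97M-V/def2-TZVP//B3LYP-D3(BJ)/def2-SVP in the gas phase.

Where on the stretch does that transition state lie? 34% of the stretch of the path in which the bonds change lies before the transition state. Early or late is judged here by the bond orders: on average the two forming and breaking bonds have come 46% of their way at the transition state (early under 40%, late over 60%), which makes it central; the place on the way, in per cent of the stretch, is a second measure. The reacting atoms there form a ring of six atoms, a boat.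

Do S7-C1 and O5-C9 change together, or one after the other? Along the path S7-C1 lags behind O5-C9. Where does each bond reach its midpoint? O5-C9 is half changed at 26% of the stretch of the path in which the bonds change, and S7-C1 is half changed at 57% of that stretch. Along the path the bonds change in one stage.

Past the transition state, what remains of O5-C9, and how close has S7 come to C1? Once 76% of the stretch of the path in which the bonds change lies behind, the electronic energy at B3LYP-D3(BJ)/def2-SVP in the gas phase has come to 16.0 kcal/mol above the minimum at the reactant end of the path; S7-C1 measures 2.29 Å (bond order 0.65), O5-C9 measures 2.54 Å (0.04).

From the point at 76% of that stretch the energy has 19.8 kcal/mol yet to fall to the minimum at the product end of the path. The step has a reaction energy of -3.8 kcal/mol in electronic energy between the minima at the two ends of the path at B3LYP-D3(BJ)/def2-SVP in the gas phase.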